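`COC(=O)[C@@:2]12[C@@](C)(Br)C[C@@H:1]([CH:6]=[CH:7]1)[O:9][C:3]2=O`

Two bonds have to break here, C2-C3 and C1-O9, and the drawing marks none to form. Here is the step as drawn: `COC(=O)[C@@:2]12[C@@](C)(Br)C[C@@H:1]([CH:6]=[CH:7]1)[O:9][C:3]2=O>>COC(=O)[C:2]1=[CH:7][CH:6]=[CH:1]C[C@]1(C)Br.O=[C:3]=[O:9]`. As drawn, from left to right, this step is a retro-Diels-Alder loss of carbon dioxide from the bicyclic adduct of a 2-pyrone and an alkene.

Read the left side with care, as you would before planning anything around it. C2 and C1 are the two bridgeheads, and three bridges of two atoms each run between them. One bridge is C3 and O9: C3 is bound to C2 and carries the carbonyl oxygen, while O9 is bound to C1. The second bridge is the alkene, with C7 on C2 and C6 on C1. The third is saturated: a methylene on C1 and, on C2, the carbon that bears the methyl group and the bromine. C2 also carries the methyl ester group.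

Now the right side. Carbon dioxide leaves, and the ring left behind in the product has six members. In that ring C2-C7 rises to a double bond. C6-C1 rises to a double bond as well, and C7-C6 drops to a single bond. In the carbon dioxide, O9-C3 rises to a double bond. The ester group stays on C2, and the methyl group and the bromine stay on their carbon.

Two things are open: where the transition state lies on the way, and whether the two breaking bonds go together or one after the other. To follow them I need numbers. What follows is electronic energy at B3LYP-D3(BJ)/def2-SVP in the gas phase wherever nothing else is named, with each barrier counted from the minimum at the reactant end of the path. The bond orders are of Wiberg's kind, in the IAO basis.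

Take the two breaking bonds, C2-C3 and C1-O9, on the climb: at 24% of the stretch of the path in which the bonds change the electronic energy at B3LYP-D3(BJ)/def2-SVP in the gas phase is 19.0 kcal/mol above the minimum at the reactant end of the path, with C2-C3 at 1.64 Å (bond order 0.80), C1-O9 at 1.86 Å (0.62).

Where does the transition state lie? The transition state comes at 50% of the stretch of the path in which the bonds change. The calculation puts the climb to that saddle point at a barrier of 27.5 kcal/mol in electronic energy above the minimum at the reactant end of the path at B3LYP-D3(BJ)/def2-SVP in the gas phase. Beside it stands a barrier of 34.7 kcal/mol in electronic energy above the minimum at the reactant end of the path at ωB97M-V/def2-TZVP//B3LYP-D3(BJ)/def2-SVP in the gas phase.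

How far have the breaking bonds gone there? The two breaking bonds have made 53% of their change in bond order at the transition state, on average: by that measure (under 40% early, over 60% late) it is central; where it lies on the way, in per cent of the stretch, is another measure.

Which of C2-C3 and C1-O9 has moved further by then? At the transition state, C1-O9 is further along than C2-C3.

Do the two bonds change together or one after the other? Along the path C2-C3 lags behind C1-O9.

At what point does each bond reach the middle of its change? C1-O9 reaches half of its change at 39% of the stretch of the path in which the bonds change, and C2-C3 reaches half of its change at 56% of that stretch.

Now back to C2-C3 and C1-O9 on the other side of the saddle point: at 96% of the stretch of the path in which the bonds change the electronic energy at B3LYP-D3(BJ)/def2-SVP in the gas phase is 6.9 kcal/mol above the minimum at the reactant end of the path, with C2-C3 at 2.37 Å (bond order 0.09), C1-O9 at 2.44 Å (0.03). The point at 96% of that stretch is not the path's end: its energy stands 24.3 kcal/mol above the minimum at the product end of the path. The step as a whole has a reaction energy of -17.4 kcal/mol in electronic energy between the minima at the two ends of the path at B3LYP-D3(BJ)/def2-SVP in the gas phase.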